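Look at the reaction as drawn: `c12c(ccn1C(=O)c1c[c:2]c(c([N+](=O)[O-])c1)OC[CH:3]=[CH2:7])cccn2>>c1c(cc([N+](=O)[O-])c2OC[C@H:3]([CH2:7])[c:2]12)C(n1ccc2c1nccc2)=O`. What sits around the reacting atoms? C2 is the ring carbon with the open valence, and it bears no hydrogen. One ring neighbour of C2 carries the oxygen of the allyl group. That oxygen is joined through a methylene group to C3, and C3 is double-bonded to the terminal carbon C7. The nitro group stands on the ring carbon on the other side of the oxygen-bearing carbon. The carbonyl group, with its bicyclic nitrogen ring system, stands on a further ring carbon, and one ring atom separates each of these two groups from C2.

Which bonds change? C3-C2 forms, and C7-C3 drops to a single bond. The drawn structures show no bond breaking. In the product, the open valence stands on C7, outside the new ring. The change drawn is a closure of a five-membered ring by an aryl radical onto an allyl group.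

How far apart are the reacting atoms at the saddle point, and what has happened to the double bond there? The reactant has C7-C3 at 1.32 Å in the path's first minimum. The transition state has C3-C2 measuring 2.32 Å at the saddle point and C7-C3 measuring 1.34 Å at the saddle. In the product, the calculation finds C3-C2 of length 1.52 Å at the product end and C7-C3 measuring 1.49 Å at the end of the path.

Now, how large is the barrier? Both geometries and energies come from OrbMol v2, which is a neural network potential. For the energies, barriers start from the minimum at the start of the path, as gas-phase free energy (Grimme's treatment of low modes, at 298 K and 1 atm). The calculation yields a 3.8 kcal/mol barrier. And where does the step finish? It comes out with a reaction energy of -33.8 kcal/mol, from the first minimum to the last. The path was traced from a single initial conformer. The potential imitates ωB97M-V/def2-TZVPD.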